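`[CH:3]#[N+:5][CH2-:8].C[C:4](C(F)(F)F)=[O:7]`

The question is what this step makes of its two molecules, and what margin belongs on a further step of its class.

The carbonyl carbon C4 of `C[C:4](C(F)(F)F)=[O:7]` bears a methyl group and a trifluoromethyl group and is double-bonded to O7. In `[CH:3]#[N+:5][CH2-:8]`, C3 bears one hydrogen and is triple-bonded to N5, which has a formal positive charge; C8, the methylene end on N5, bears two hydrogens and has a formal negative charge. The product side is the single neutral molecule `C[C@:4]1(C(F)(F)F)[CH:3]=[N:5][CH2:8][O:7]1`. As drawn, from left to right, this step is a 1,3-dipolar cycloaddition of a nitrile ylide to a carbonyl group.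

Two bonds form: C3-C4 joins the CH carbon of the ylide to the carbonyl carbon, and C8-O7 joins the methylene end of the ylide to the carbonyl oxygen. C4-O7 drops to a single bond. C3 and N5, triple-bonded on the left, are double-bonded on the right. N5 and C8 carry no formal charge on the product side. The product ring has five members and runs C4, C3, N5, C8, O7. C4 carries four different groups, with one configuration drawn at that centre.

All energies are electronic energies in the gas phase; one set of geometries, optimised at B3LYP-D3(BJ)/def2-SVP, serves both levels; by reaction energy is meant the difference between the separate, relaxed molecules of the two sides. At B3LYP-D3(BJ)/def2-SVP this step's reaction energy is -58.8 kcal/mol; at B3LYP-D3(BJ)/def2-TZVP it is -53.5 kcal/mol: a shift of +5.3 kcal/mol. In this class, with 51 steps counted, the shift has a median of +4.8 kcal/mol, eight of ten from +3.8 kcal/mol to +7.0 kcal/mol; among those counted, this step lies inside that span. For a further step in this class, add 4.8 kcal/mol to the value at B3LYP-D3(BJ)/def2-SVP, and the result estimates that step's reaction energy at B3LYP-D3(BJ)/def2-TZVP, with a margin of 2.2 kcal/mol (how far that span reaches from its median); the margin is on the shift between the two levels alone, not on how accurate either level is. Worked on this step, -58.8 kcal/mol plus 4.8 kcal/mol makes -54.0 kcal/mol; the calculation at B3LYP-D3(BJ)/def2-TZVP has -53.5 kcal/mol, a gap of 0.5 kcal/mol, inside the margin. B3LYP-D3(BJ)/def2-TZVP puts this step's reaction energy too high: on the same geometries ωB97M-V/def2-TZVP gives -64.5 kcal/mol.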